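The bonds to be made stand in the labels of `C=C/[CH:4]=[N+:8](/C)[O-:9].FC(F)[C:2]#[CH:3]>>C=C[C@H:4]1[N:8](C)[O:9][CH:3]=[C:2]1C(F)F`. As drawn, from left to right, this step is a 1,3-dipolar cycloaddition of a nitrone to an alkyne. The new bonds are C4-C2 and O9-C3, and each joins an end of the nitrone `C=C/[CH:4]=[N+:8](/C)[O-:9]` to an end of the alkyne `FC(F)[C:2]#[CH:3]`. In the nitrone, C4 carries one hydrogen and a vinyl group and is double-bonded to N8; N8 carries a methyl group and O9, with a formal positive charge on N8 and a formal negative charge on O9. In the alkyne, C3 is the terminal carbon and bears one hydrogen, while C2 bears a difluoromethyl group. C4-N8 drops to a single bond, and the C2-C3 triple bond is drawn as a double bond in the product `C=C[C@@H:4]1[C:2](C(F)F)=[CH:3][O:9][N:8]1C`. That product is a five-membered ring, running C4, N8, O9, C3 and C2, with no formal charges on N8 or O9. C4 is a drawn stereocentre there, bonded to hydrogen, the vinyl group, N8 and C2. Every barrier is taken from the separated molecules; all barriers rest on electronic energies from B3LYP-D3(BJ)/def2-SVP; the structures are the gas-phase ones throughout, and a solvent model is laid on them in single-point calculations. For this step a barrier of 5.7 kcal/mol in the gas phase stands beside one of 7.9 kcal/mol in a conductor-like polarizable continuum model of toluene, and the shift is +2.2 kcal/mol. Looking at all 474 counted steps of this class, the median of the shifts is +2.1 kcal/mol, and +1.3 kcal/mol to +2.7 kcal/mol is the span of eight in ten; this step belongs to those counted and lies within that span. For a further step that belongs to this class, add 2.1 kcal/mol to its barrier in the gas phase to estimate the one in the conductor-like model of toluene; that estimate has a margin of 0.8 kcal/mol, the farthest that the span runs from its median; the margin takes up the spread of the shift: how near a continuum model comes to a real solvent is another matter. On the present step 5.7 kcal/mol plus 2.1 kcal/mol comes out at 7.8 kcal/mol; the calculation in the conductor-like model of toluene gives 7.9 kcal/mol; the two lie 0.1 kcal/mol apart, inside the margin; with nothing added the gap would be 2.2 kcal/mol.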